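Note to self: read the drawing first. In `C[CH:4]=[N+:1]=[N-:3]`, which is diazoethane, C4 carries a methyl group and one hydrogen, N1 is the central nitrogen with the formal plus charge, and N3 is the terminal nitrogen with the formal minus charge. In `CC[CH:5]=[S:8]`, which is propanethial, C5 carries an ethyl group and one hydrogen and is double-bonded to S8. The product side is `CC[C@@H:5]1[N:3]=[N:1][C@@H:4](C)[S:8]1`.

As drawn, from left to right, this step is a 1,3-dipolar cycloaddition of a diazo compound to a thiocarbonyl group.

Two bonds form: C4-S8 joins the diazo carbon to sulfur, and N3-C5 joins the terminal nitrogen to the thiocarbonyl carbon. C4-N1 drops to a single bond, and S8-C5 drops to a single bond. The product is a neutral five-membered ring, read round as C4, N1, N3, C5, S8, with a double bond between the two nitrogens. The formal charges on N1 and N3 are gone. Each ring carbon is drawn as a stereocentre, C4 with its methyl group and C5 with its ethyl group.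

By reaction energy is meant the difference between the separate, relaxed molecules of the two sides; the geometries come from B3LYP-D3(BJ)/def2-SVP and stay the same at both levels; the energies are electronic, in the gas phase. From B3LYP-D3(BJ)/def2-SVP to ωB97M-V/def2-TZVP this step's reaction energy goes from -36.5 kcal/mol to -41.7 kcal/mol; the shift is -5.2 kcal/mol. For this class (71 counted steps), shifts run from -6.2 kcal/mol to -4.2 kcal/mol in eight cases of ten, with a median of -5.2 kcal/mol; this step is among those counted and lies inside that span. With a further step of this class in hand, the class's rule gives that step's reaction energy at ωB97M-V/def2-TZVP as the one at B3LYP-D3(BJ)/def2-SVP less 5.2 kcal/mol, give or take 1.0 kcal/mol (how far that span reaches from its median); the margin tells how well the one level can stand in for the other in this class, not how accurate either is. Worked on this step, -36.5 kcal/mol less 5.2 kcal/mol makes -41.7 kcal/mol: the value at ωB97M-V/def2-TZVP, to the tenth.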